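A forecaster looking at this step could see the structures and the bonds that change, and could see none of the calculated numbers. The reaction as drawn is `c1(-c2oc(nn2)COc2cnn(c([c:8]2[Cl:2])=O)CC)ccccc1.C[S-:3]>>n1nc(oc1-c1ccccc1)COc1[c:8](c(n(nc1)CC)=O)[S:3]C.[Cl-:2]`. What happens here is an attack by an anionic nucleophile at a halogen-bearing aromatic carbon. The substrate carries a six-membered ring with two neighbouring nitrogens and a carbonyl group. In that ring, C8 bears the chlorine and sits between the carbonyl carbon and the carbon that bears the oxygen of the side chain. The side chain runs through a methylene group to a five-membered ring with two nitrogens and one oxygen, and that ring carries a phenyl group. The sulfur S3 of the methanethiolate forms a new bond to C8, C8-Cl2 breaks, and chloride is lost. In the product the sulfur and its methyl group stand on C8.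

The forecaster reasoned that addition at C8 would push negative charge onto the neighbouring alkoxy-bearing carbon and on to a ring nitrogen. It thought the ring carbonyl would add some pull, and it judged that the alkoxy group would cost some stabilisation. The forecaster concluded that the ring was activated to a real but moderate degree. It reasoned that the barrier would be the cost of disturbing the ring conjugation and moving charge from the sulfur into the ring. The forecaster assumed that the entropy change from an associated pair would be small. Thiolate was thought to be a soft, fairly stabilised anion. Chloride was thought to be a good leaving group. The forecaster inferred that any addition intermediate would be shallow. It expected C8-S3 at the transition state to be longer than its final length, and it expected C8-Cl2 to be stretched moderately beyond its length in the substrate.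

Now the calculation. The energies and coordinates were obtained with OrbMol v2, which is a neural network potential. Throughout, this is the setting: gas-phase free energy (low modes treated after Grimme, 1 atm and 298 K), with barriers measured from the complex of the two partners. For the step itself the computation yields a barrier of 10.0 kcal/mol. The blind guess of 13.0 kcal/mol for the barrier turned out 3.0 kcal/mol too high. The reaction overall has a reaction energy that comes to -25.4 kcal/mol from the first minimum to the last, the products lying together as one complex. A single arrangement and conformer of the partners was followed, and a lower one is not ruled out.

Next come the two bonds at the transition state. Charges and Wiberg bond orders stem from GFN2-xTB. The saddle point carries a bond order of 0.37 for C8-S3 at the transition state, beside a bond order of 0.95 for C8-Cl2. Its geometry has a C8-S3 length of 2.38 Å at the saddle point. The forecast of 2.20 Å for C8-S3 turned out 0.18 Å too short. The product has a C8-S3 distance of 1.77 Å at the path's product end. On the chlorine side, the reactant has C8-Cl2 of length 1.72 Å in the path's first minimum, beside a C8-Cl2 distance of 1.76 Å at the transition state. The guess of 2.00 Å for C8-Cl2 came out 0.24 Å too long. The potential aims to copy ωB97M-V in def2-TZVPD. The energy of the saddle point was lowered by three tenths of a kcal/mol, to match DFT on steps of this kind.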